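Start with what the drawing alone can vouch for. In `CC[C:3]#[N+:2][N-:4]C` an ethyl group sits on C3 and a methyl group on N4, and N2 stands between these two ends. In `CS[C:7]#[CH:5]` a methylthio group sits on C7, while C5 carries a hydrogen. Both ends of the first molecule carry a group; on the second, only C7 does.

What has to be settled next is which end meets which. The drawing allows two pairings. The substituted carbon at nitrogen path is `CC[C:3]#[N+:2][N-:4]C.CS[C:7]#[CH:5]>>CC[c:3]1[n:2][n:4](C)[c:7](SC)[cH:5]1`: C3-C5 and N4-C7 form, and the methylthio group ends up on the ring carbon bonded to N4 in `CCc1cc(SC)n(C)n1`. The substituted carbon at carbon path is `CC[C:3]#[N+:2][N-:4]C.CS[C:7]#[CH:5]>>CC[c:3]1[n:2][n:4](C)[cH:5][c:7]1SC`: C3-C7 and N4-C5 form, and the methylthio group ends up on the ring carbon bonded to C3 in `CCc1nn(C)cc1SC`. Each product is drawn as a ring of five atoms, and both rings hold the same groups. The two paths differ in their connections alone.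

Can the structures by themselves say which pairing should have the lower barrier? The forecaster reasoned that the sulfur on C7 would polarize the alkyne and make the remote C5 its nucleophilic end. It reasoned that C3 would be the electrophilic end of the other molecule, so C5 should meet C3 and N4 should close onto C7. The forecaster thought that an ethyl group and a methylthio group side by side at a C3-C7 bond would count against the other pairing. The forecaster expected that the substituted carbon at nitrogen path would have the lower barrier.

Energies are given in electronic energy at ωB97M-V/def2-TZVP//B3LYP-D3(BJ)/def2-SVP in the gas phase and a barrier is counted from the separated molecules, unless something else is named. On the two barriers, the blind forecast that the substituted carbon at nitrogen path would have the lower barrier does not hold: the barrier in electronic energy above the separated molecules at ωB97M-V/def2-TZVP//B3LYP-D3(BJ)/def2-SVP in the gas phase on the substituted carbon at nitrogen path, 4.7 kcal/mol, and that on the substituted carbon at carbon path, 4.3 kcal/mol, are about the same. How wide is the gap itself? The barrier in electronic energy above the separated molecules at ωB97M-V/def2-TZVP//B3LYP-D3(BJ)/def2-SVP in the gas phase of the substituted carbon at carbon path and that of the substituted carbon at nitrogen path lie 0.4 kcal/mol apart, which counts as about the same. Can a ranking of the two paths be read from it? The substituted carbon at carbon path and the substituted carbon at nitrogen path lie too close to name a winner.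

The transition states come next, and two terms need fixing before anyone looks at them: by bond order is meant the Wiberg bond order in the IAO basis, by charge the IAO charge, at B3LYP-D3(BJ)/def2-SVP. Where on the way do these saddle points stand, and do the paths part in how much has changed by then? The transition state is early in both paths, and the two paths are about the same in the mean share of their change in bond order that the two forming bonds have made, the charge on C3 and the charge on N4, all at the transition state.

That leaves the question of what does differ. Do the two new bonds keep pace with each other? The synchronicity at the transition state of the substituted carbon at nitrogen path, 0.81, is smaller than that at the transition state of the substituted carbon at carbon path, 0.92. At the transition state of the substituted carbon at carbon path, N4-C5 and C3-C7 are about equally far along.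

Then the alkyne carbons, the atoms whose places the two pairings swap. The calculation finds C5 with a charge of -0.27 e at the transition state of the substituted carbon at nitrogen path beside C7 with a charge of -0.22 e. The rival saddle point has C7 with a charge of -0.24 e at the transition state of the substituted carbon at carbon path beside C5 with a charge of -0.24 e.

Does anything separate the two products? The reaction energy in electronic energy between the separate, relaxed molecules of the two sides at ωB97M-V/def2-TZVP//B3LYP-D3(BJ)/def2-SVP in the gas phase on the substituted carbon at nitrogen path, -113.0 kcal/mol, and that on the substituted carbon at carbon path, -113.9 kcal/mol, are about the same. One last check on the two barriers: the barrier in electronic energy above the separated molecules at B3LYP-D3(BJ)/def2-SVP in the gas phase on the substituted carbon at nitrogen path, 1.0 kcal/mol, and that on the substituted carbon at carbon path, 1.2 kcal/mol, are about the same.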